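I start with what is drawn. The dipole is `[O-:8][N+:2]#[C:5]c1cccc(Cl)c1`: C5 carries the chlorophenyl ring, N2 sits in the middle with a formal plus, O8 ends the chain with a formal minus. The alkene is `[CH2:7]=[C:1](C)F`: C1 bears a methyl group and a fluorine, C7 is a plain methylene end. Two bonds form, C5-C7 and O8-C1, and the product `C[C@]1(F)CC(c2cccc(Cl)c2)=NO1` holds a ring of five atoms.

How high is the climb? The forecaster reasoned that an addition of this kind should have a moderate barrier. It thought the aryl group on C5 would steady the dipole and so push the barrier up a little. The chlorine was expected to count for next to nothing. The forecaster argued that the doubly substituted C1 and its fluorine would make the alkene a somewhat poorer partner than a simple terminal one. For the reaction energy, the forecaster reasoned that two pi bonds would be traded for two sigma bonds in a relaxed ring, so the value should be strongly negative. It thought that fluorine next to the new oxygen on C1 would steady the product further.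

I fix my convention: unless something else is named, an energy here is an electronic energy at ωB97M-V/def2-TZVP on geometries from B3LYP-D3(BJ)/def2-SVP in the gas phase, and a barrier is counted from the separated molecules. The saddle point then stands at a 14.5 kcal/mol barrier in electronic energy above the separated molecules at ωB97M-V/def2-TZVP//B3LYP-D3(BJ)/def2-SVP in the gas phase. The blind forecast of 14.0 kcal/mol for the barrier in electronic energy above the separated molecules at ωB97M-V/def2-TZVP//B3LYP-D3(BJ)/def2-SVP in the gas phase came out 0.5 kcal/mol too low, which counts as a hit. On the product side: the blind forecast of -45.0 kcal/mol for the reaction energy in electronic energy between the separate, relaxed molecules of the two sides at ωB97M-V/def2-TZVP//B3LYP-D3(BJ)/def2-SVP in the gas phase came out 13.4 kcal/mol too high.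

Now I change the kind of energy, one at a time. With vibrations at rest, going from electronic energy to electronic energy with zero-point energy at B3LYP-D3(BJ)/def2-SVP in the gas phase moves the barrier, counted from the separated molecules, by 0.6 kcal/mol, which counts as about the same. Next, going from electronic energy to enthalpy at B3LYP-D3(BJ)/def2-SVP in the gas phase moves the barrier, counted from the separated molecules, by 0.3 kcal/mol, which counts as about the same. Then the free energy: going from electronic energy to free energy (harmonic, 1 atm) at B3LYP-D3(BJ)/def2-SVP in the gas phase raises the barrier, counted from the separated molecules, by 12.9 kcal/mol. I commit to that and look at the soft vibrations. After Grimme, each vibration's entropy is placed between that of a harmonic oscillator and that of a free rotor, nearer the rotor the softer the vibration, while zero-point energy and enthalpy stay harmonic. With this treatment I get a 28.2 kcal/mol barrier in free energy (low modes after Grimme, 1 atm) above the separated molecules at ωB97M-V/def2-TZVP//B3LYP-D3(BJ)/def2-SVP in the gas phase. Changing the standard state as well leaves a 26.3 kcal/mol barrier in free energy (low modes after Grimme, 1 M) above the separated molecules at ωB97M-V/def2-TZVP//B3LYP-D3(BJ)/def2-SVP in the gas phase.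

Now other levels on the same geometries. Side by side, the barrier in electronic energy above the separated molecules in the gas phase, always with the saddle point and the minima on both sides as optimised at B3LYP-D3(BJ)/def2-SVP, comes to 9.5 kcal/mol at B3LYP-D3(BJ)/def2-SVP, 12.5 kcal/mol at B3LYP-D3(BJ)/def2-TZVP, 17.1 kcal/mol at M06-2X/def2-TZVP, 10.0 kcal/mol at PBE0-D3(BJ)/def2-SVP and 14.5 kcal/mol at ωB97M-V/def2-TZVP. Against the geometry's own level, going from B3LYP-D3(BJ)/def2-SVP to B3LYP-D3(BJ)/def2-TZVP//B3LYP-D3(BJ)/def2-SVP, in electronic energy in the gas phase, raises the barrier, counted from the separated molecules, by 3.0 kcal/mol. For the next functional, going from B3LYP-D3(BJ)/def2-SVP to M06-2X/def2-TZVP//B3LYP-D3(BJ)/def2-SVP, in electronic energy in the gas phase, raises the barrier, counted from the separated molecules, by 7.6 kcal/mol. And for the remaining one, going from B3LYP-D3(BJ)/def2-SVP to PBE0-D3(BJ)/def2-SVP//B3LYP-D3(BJ)/def2-SVP, in electronic energy in the gas phase, moves the barrier, counted from the separated molecules, by 0.5 kcal/mol, which counts as about the same.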